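The step is drawn as `C[c:7]1[n:8][n:2](-c2cccc(Br)c2)[c:5](=O)[o:6]1>>C[C:7]#[N+:8][N-:2]c1cccc(Br)c1.O=[C:5]=[O:6]`. The step drawn here, read from left to right, is a loss of carbon dioxide from a 1,3,4-oxadiazol-2(3H)-one to a nitrile imine.

Two bonds have to break, C7-O6 and N2-C5, and no pair of atoms that is unbonded in the reactant becomes bonded. The reactant is a single five-membered ring of two carbons, two nitrogens and one oxygen, attached to a methyl group, a carbonyl oxygen and an aryl group. Its ring atoms run C7, N8, N2, C5, O6 and back to C7. C7 bears the methyl group and is bonded to N8 and O6. N2 bears the aryl group, a phenyl ring with bromine meta to the point of attachment, and is bonded to N8 and C5. C5 carries the carbonyl oxygen, which has no label, and is bonded to N2 and O6. N8 and O6 carry no substituent, and the reactant as drawn has no formal charges. The two breaking bonds flank C5-O6, so the fragment that leaves holds C5, O6 and the carbonyl oxygen. In that fragment, C5-O6 rises to a double bond, and C5 bears two doubly bonded oxygens. The other product is an open chain with a triple bond between C7 and N8, a formal positive charge on N8 and a formal negative charge on N2. The methyl group and the aryl ring stay intact, and no bond to either is among those that change.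

Barriers from the reactant at its lowest located minimum, in electronic energy, in the gas phase, on geometries optimised at B3LYP-D3(BJ)/def2-SVP. This step's barrier is 53.7 kcal/mol at B3LYP-D3(BJ)/def2-SVP and 51.2 kcal/mol at B3LYP-D3(BJ)/def2-TZVP: it moves by -2.5 kcal/mol. Its class, 54 steps computed alike, has a median of -2.6 kcal/mol for that change, with eight of ten from -3.3 kcal/mol to -2.5 kcal/mol: this step lies at the upper edge of that span. For a next step of this class computed alike: add the class's median to the barrier at B3LYP-D3(BJ)/def2-SVP and allow for 0.7 kcal/mol: in eight of ten or more of these steps the sum lay that near the barrier at B3LYP-D3(BJ)/def2-TZVP. This step's own sum, 51.1 kcal/mol, misses its barrier at B3LYP-D3(BJ)/def2-TZVP by 0.1 kcal/mol: within the allowance; without the median added the miss is 2.5 kcal/mol; this step is itself among the 54 steps counted.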